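`FC(F)(F)[C:3]([CH:8]=[CH2:7])=[CH2:9].C/[N:1]=[CH:6]/c1ccncc1`

Question: in the cycloaddition of a trifluoromethyl diene with an imine that bears a methyl group on nitrogen, how high is the barrier for each of four groups on C6, and what else changes from member to member along with it?

The 4-pyridyl member is drawn as `FC(F)(F)[C:3]([CH:8]=[CH2:7])=[CH2:9].C/[N:1]=[CH:6]/c1ccncc1>>C[N:1]1[CH2:7][CH:8]=[C:3](C(F)(F)F)[CH2:9][C@H:6]1c1ccncc1`. The diene `[CH2:7]=[CH:8][C:3](=[CH2:9])C(F)(F)F` carries the trifluoromethyl group on C3, an inner carbon bonded to the methylene end C9 and to C8. C8 in turn is bonded to the second methylene end, C7. The imine `C/[N:1]=[CH:6]/c1ccncc1` has a methyl group on N1, and C6 bears one hydrogen and the group that varies. Two bonds form, C9-C6 and C7-N1, and a six-membered ring closes. In the same step C3-C8 rises to a double bond, while C9-C3, C8-C7 and C6-N1 each drop to a single bond. The product of this member is `CN1CC=C(C(F)(F)F)C[C@H]1c1ccncc1`.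

The diene and the methyl group on N1 are common to all four members. The varied group stands directly on a reacting atom, C6. In the 4-pyridyl imine it joins C6 through the ring carbon opposite the ring nitrogen of a six-membered ring with double bonds. The 1,3-dioxolan-2-yl imine `C/N=C/C1OCCO1` has a saturated five-membered ring instead, attached through the carbon that lies between its two oxygens. The cyclopropyl imine `C/N=C/C1CC1` attaches through a carbon of a three-membered ring. The ethyl imine `CC/C=N/C` attaches through the methylene of an open chain. Three of the groups are thus rings and one is a chain, and two of the rings hold atoms other than carbon.

The forecaster reasoned that the group on C6 would decide the barrier. It argued that the trifluoromethyl group made the diene electron-poor and that the imine would need a lowered pi system to react well. The forecaster expected that the 4-pyridyl group would give the lowest barrier, because it should lower the imine pi-star level and spread charge at C6 by conjugation. The 1,3-dioxolan-2-yl group should come second, because its two oxygens should withdraw electrons and lower the acceptor level with no conjugation to spread charge. The cyclopropyl group should act as a mild donor through its bent bonds. It should help a positive C6, but it should also raise the pi-star level. It should therefore stand behind the two withdrawing groups. The ethyl group should only raise the acceptor level, and the forecaster expected that it would give the highest barrier.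

What follows is electronic energy at ωB97M-V/def2-TZVP on geometries from B3LYP-D3(BJ)/def2-SVP in the gas phase, with each barrier counted from the separated molecules, wherever nothing else is named. The blind forecast that the barriers would rise in the order the 4-pyridyl member, the 1,3-dioxolan-2-yl member, the cyclopropyl member and the ethyl member holds as far as the calculation tells them apart: in rising order of the barrier in electronic energy above the separated molecules at ωB97M-V/def2-TZVP//B3LYP-D3(BJ)/def2-SVP in the gas phase: the 1,3-dioxolan-2-yl member, 19.0 kcal/mol, and the 4-pyridyl member, 19.6 kcal/mol, about the same; the cyclopropyl member, 21.3 kcal/mol, and the ethyl member, 21.6 kcal/mol, about the same. Across the series the barriers span a range of 2.6 kcal/mol between the lowest and the highest value of the barrier in electronic energy above the separated molecules at ωB97M-V/def2-TZVP//B3LYP-D3(BJ)/def2-SVP in the gas phase in the series.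

Now the reaction energies of the four members. The calculation gives a reaction energy of -35.1 kcal/mol in electronic energy between the separate, relaxed molecules of the two sides at ωB97M-V/def2-TZVP//B3LYP-D3(BJ)/def2-SVP in the gas phase for the 4-pyridyl member. Beside it stands a reaction energy of -39.4 kcal/mol in electronic energy between the separate, relaxed molecules of the two sides at ωB97M-V/def2-TZVP//B3LYP-D3(BJ)/def2-SVP in the gas phase for the 1,3-dioxolan-2-yl member. Then comes a reaction energy of -36.2 kcal/mol in electronic energy between the separate, relaxed molecules of the two sides at ωB97M-V/def2-TZVP//B3LYP-D3(BJ)/def2-SVP in the gas phase for the cyclopropyl member. Finally there is a reaction energy of -36.0 kcal/mol in electronic energy between the separate, relaxed molecules of the two sides at ωB97M-V/def2-TZVP//B3LYP-D3(BJ)/def2-SVP in the gas phase for the ethyl member. Does the reaction energy go along with the barrier here?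

Among the four members, in two of the three pairs that differ in both, the lower barrier in electronic energy above the separated molecules at ωB97M-V/def2-TZVP//B3LYP-D3(BJ)/def2-SVP in the gas phase goes with the lower reaction energy between the separate, relaxed molecules of the two sides, in the other one with the higher: the two do not go one way together; in one further pair the barrier differs though the reaction energy does not.

Next come the bond orders and charges at the transition state. The charges are IAO charges and the bond orders are of Wiberg's kind, in the IAO basis, at B3LYP-D3(BJ)/def2-SVP. The transition state is early in all four members. In numbers, the two forming bonds have made 35% of their change in bond order on average at the transition state of the 4-pyridyl member, and the two forming bonds have made 37% of their change in bond order on average at the transition state of the 1,3-dioxolan-2-yl member. For the remaining two, the two forming bonds have made 37% of their change in bond order on average at the transition state of the cyclopropyl member, and the two forming bonds have made 36% of their change in bond order on average at the transition state of the ethyl member.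

How evenly do the two bonds change? In rising order of the synchronicity at the transition state: the cyclopropyl member, 0.48, and the 4-pyridyl member, 0.50, about the same; the ethyl member, 0.63; the 1,3-dioxolan-2-yl member, 0.85. Bond by bond, C7-N1 is further along than C9-C6 at the transition state of the 4-pyridyl member. At the transition state of the ethyl member, C7-N1 is further along than C9-C6, and at the transition state of the cyclopropyl member, C9-C6 is less advanced than C7-N1.

The charges remain, taken at the two carbons that join. On the methylene end of the diene, in rising order of the charge on C9 at the transition state: the cyclopropyl member, -0.36 e; the ethyl member, -0.33 e, and the 4-pyridyl member, -0.32 e, and the 1,3-dioxolan-2-yl member, -0.31 e, about the same. On the imine carbon, in rising order of the charge on C6 at the transition state: the 1,3-dioxolan-2-yl member, -0.03 e, and the 4-pyridyl member, -0.02 e, about the same; the cyclopropyl member, 0.01 e, and the ethyl member, 0.01 e, about the same. Does the charge on C6 at the transition state go along with the barrier?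

Among the four members, in every pair that differs in both, the lower barrier in electronic energy above the separated molecules at ωB97M-V/def2-TZVP//B3LYP-D3(BJ)/def2-SVP in the gas phase goes with the more negative charge on C6 at the transition state.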